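In `C/[N:4]=[C:2](\C)[O:9][C:7](=O)c1ccccc1Cl`, C2 carries a methyl group, N4 carries another, and a double bond joins C2 to N4. C2 also holds O9, and O9 is bound to C7, the carbonyl carbon of a benzoyl group. The ring of that group has a chlorine atom on the carbon next to the one attached to C7.

Written in full, the step is `C/[N:4]=[C:2](\C)[O:9][C:7](=O)c1ccccc1Cl>>C[N:4]([C:2](C)=[O:9])[C:7](=O)c1ccccc1Cl`. As drawn, from left to right, this step is a Mumm rearrangement.

Comparing the two sides, N4-C7 forms and O9-C7 breaks. C2-O9 rises to a double bond and C2-N4 drops to a single bond. The benzoyl group has thus passed from O9 to N4.

The saddle point of this step and the minima on both sides were optimised at B3LYP-D3(BJ)/def2-SVP, and every other level here is a single point on those geometries. How much does the barrier differ from level to level? How high does it stand at each? And what is the reaction energy at each? Barriers are counted from the reactant at its lowest located minimum; unless something else is named they are given in electronic energy, in the gas phase, at B3LYP-D3(BJ)/def2-SVP.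

Which way does the barrier shift at the other levels, and by how much? The shifts come functional by functional, and for the opening level, in electronic energy in the gas phase, the change from B3LYP-D3(BJ)/def2-SVP to B3LYP/6-31G(d)//B3LYP-D3(BJ)/def2-SVP raises the barrier, counted from the reactant at its lowest located minimum, by 2.3 kcal/mol.

Three levels then share one functional and differ in basis set. For the first of them, in electronic energy in the gas phase, the change from B3LYP-D3(BJ)/def2-SVP to M06-2X/6-31G(d)//B3LYP-D3(BJ)/def2-SVP raises the barrier, counted from the reactant at its lowest located minimum, by 4.5 kcal/mol. For the second, in electronic energy in the gas phase, the change from B3LYP-D3(BJ)/def2-SVP to M06-2X/6-311+G(d,p)//B3LYP-D3(BJ)/def2-SVP raises the barrier, counted from the reactant at its lowest located minimum, by 2.8 kcal/mol. For the third, in electronic energy in the gas phase, the change from B3LYP-D3(BJ)/def2-SVP to M06-2X/def2-TZVP//B3LYP-D3(BJ)/def2-SVP raises the barrier, counted from the reactant at its lowest located minimum, by 3.7 kcal/mol.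

The closing level brings in another functional, and here in electronic energy in the gas phase, the change from B3LYP-D3(BJ)/def2-SVP to ωB97X-D/6-311+G(d,p)//B3LYP-D3(BJ)/def2-SVP moves the barrier, counted from the reactant at its lowest located minimum, by 0.4 kcal/mol, which counts as about the same.

How high is the barrier itself? The reference is a barrier in electronic energy above the reactant at its lowest located minimum at B3LYP-D3(BJ)/def2-SVP in the gas phase that comes to 17.3 kcal/mol. The opening single point gives a barrier in electronic energy above the reactant at its lowest located minimum at B3LYP/6-31G(d)//B3LYP-D3(BJ)/def2-SVP in the gas phase that comes to 19.6 kcal/mol. Among the three levels with one functional, the first yields a barrier in electronic energy above the reactant at its lowest located minimum at M06-2X/6-31G(d)//B3LYP-D3(BJ)/def2-SVP in the gas phase that comes to 21.7 kcal/mol. The second has a barrier in electronic energy above the reactant at its lowest located minimum at M06-2X/6-311+G(d,p)//B3LYP-D3(BJ)/def2-SVP in the gas phase that comes to 20.0 kcal/mol. The third comes out with a barrier in electronic energy above the reactant at its lowest located minimum at M06-2X/def2-TZVP//B3LYP-D3(BJ)/def2-SVP in the gas phase that comes to 20.9 kcal/mol. The closing level yields a barrier in electronic energy above the reactant at its lowest located minimum at ωB97X-D/6-311+G(d,p)//B3LYP-D3(BJ)/def2-SVP in the gas phase that comes to 17.7 kcal/mol.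

Now the reaction energies, in the same order of levels, for the passage from `C/N=C(\C)OC(=O)c1ccccc1Cl` to `CC(=O)N(C)C(=O)c1ccccc1Cl`. The reference is a reaction energy in electronic energy between the separate, relaxed molecules of the two sides at B3LYP-D3(BJ)/def2-SVP in the gas phase that comes to -20.5 kcal/mol. The opening single point gives a reaction energy in electronic energy between the separate, relaxed molecules of the two sides at B3LYP/6-31G(d)//B3LYP-D3(BJ)/def2-SVP in the gas phase that comes to -15.4 kcal/mol. The first of the three levels with one functional yields a reaction energy in electronic energy between the separate, relaxed molecules of the two sides at M06-2X/6-31G(d)//B3LYP-D3(BJ)/def2-SVP in the gas phase that comes to -17.7 kcal/mol. The second has a reaction energy in electronic energy between the separate, relaxed molecules of the two sides at M06-2X/6-311+G(d,p)//B3LYP-D3(BJ)/def2-SVP in the gas phase that comes to -19.5 kcal/mol. The third comes out with a reaction energy in electronic energy between the separate, relaxed molecules of the two sides at M06-2X/def2-TZVP//B3LYP-D3(BJ)/def2-SVP in the gas phase that comes to -18.0 kcal/mol. The closing level yields a reaction energy in electronic energy between the separate, relaxed molecules of the two sides at ωB97X-D/6-311+G(d,p)//B3LYP-D3(BJ)/def2-SVP in the gas phase that comes to -20.9 kcal/mol.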